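In `N#Cc1ccc([C:5]#[N+:8][O-:2])cc1`, C5 carries a benzene ring with a cyano group para to C5, and C5 is joined to N8, which bears a formal positive charge; N8 is joined to O2, which bears a formal negative charge. In `c1cncc([CH:6]=[CH2:4])c1`, C6 carries a hydrogen and a pyridine ring, attached through the ring carbon meta to the ring nitrogen, and its neighbour C4 is a terminal methylene group. The step as drawn is `N#Cc1ccc([C:5]#[N+:8][O-:2])cc1.c1cncc([CH:6]=[CH2:4])c1>>N#Cc1ccc([C:5]2=[N:8][O:2][CH2:4][C@@H:6]2c2cccnc2)cc1`. As drawn, from left to right, this step is a 1,3-dipolar cycloaddition of a nitrile oxide to an alkene. Two bonds form, C5-C6 and O2-C4. C6-C4 drops to a single bond. C5-N8 is drawn triple on the left and double on the right. At the saddle point the reacting atoms form a ring of five atoms.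

The saddle point and the minima on both sides were optimised at B3LYP-D3(BJ)/def2-SVP, and every further level is a single-point calculation on those geometries. What is open can be put as three questions. How high is the barrier at each level? What reaction energy does each level assign to the step? What separates each barrier from the barrier at the level of the geometry?

Energies are given in electronic energy at B3LYP-D3(BJ)/def2-SVP in the gas phase, unless something else is named, and a barrier is counted from the separated molecules. For the level of the geometry, the calculation has a barrier in electronic energy above the separated molecules at B3LYP-D3(BJ)/def2-SVP in the gas phase that comes to 8.3 kcal/mol. The first of the three further levels yields a barrier in electronic energy above the separated molecules at M06-2X/def2-TZVP//B3LYP-D3(BJ)/def2-SVP in the gas phase that comes to 15.4 kcal/mol. The second single-point calculation on the same structures yields a barrier in electronic energy above the separated molecules at PBE0-D3(BJ)/def2-TZVP//B3LYP-D3(BJ)/def2-SVP in the gas phase that comes to 10.3 kcal/mol. The third of these levels yields a barrier in electronic energy above the separated molecules at ωB97X-D/def2-TZVP//B3LYP-D3(BJ)/def2-SVP in the gas phase that comes to 14.2 kcal/mol.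

The next question concerns the two ends of the path, the separated molecules on the left and the relaxed product on the right. The level of the geometry assigns the step a reaction energy of -42.3 kcal/mol in electronic energy between the separate, relaxed molecules of the two sides at B3LYP-D3(BJ)/def2-SVP in the gas phase. The first further level assigns it a reaction energy of -45.2 kcal/mol in electronic energy between the separate, relaxed molecules of the two sides at M06-2X/def2-TZVP//B3LYP-D3(BJ)/def2-SVP in the gas phase. From the second comes a reaction energy of -46.3 kcal/mol in electronic energy between the separate, relaxed molecules of the two sides at PBE0-D3(BJ)/def2-TZVP//B3LYP-D3(BJ)/def2-SVP in the gas phase. The third assigns the step a reaction energy of -45.1 kcal/mol in electronic energy between the separate, relaxed molecules of the two sides at ωB97X-D/def2-TZVP//B3LYP-D3(BJ)/def2-SVP in the gas phase.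

There remains the barrier at each further level, set beside the barrier at the level of the geometry, with the levels taken in the same order as before. For the first of the three, going from B3LYP-D3(BJ)/def2-SVP to M06-2X/def2-TZVP//B3LYP-D3(BJ)/def2-SVP, in electronic energy in the gas phase, raises the barrier, counted from the separated molecules, by 7.1 kcal/mol. For the second, going from B3LYP-D3(BJ)/def2-SVP to PBE0-D3(BJ)/def2-TZVP//B3LYP-D3(BJ)/def2-SVP, in electronic energy in the gas phase, raises the barrier, counted from the separated molecules, by 2.0 kcal/mol. For the third, going from B3LYP-D3(BJ)/def2-SVP to ωB97X-D/def2-TZVP//B3LYP-D3(BJ)/def2-SVP, in electronic energy in the gas phase, raises the barrier, counted from the separated molecules, by 5.9 kcal/mol.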